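The groups on and next to the reacting atoms can be read off the reaction as drawn, `C[C:4](=O)[O:2]/[CH:3]=[CH:9]\[C:1](c1ccco1)=[O:5]>>C[C:4](=O)[O:5]/[C:1](c1ccco1)=[CH:9]\[CH:3]=[O:2]`. On the left, C4 is the carbonyl carbon of an acetyl group: it bears a methyl group and a carbonyl oxygen that carries no label, and its third bond goes to O2. O2 sits on C3, a vinylic carbon with one hydrogen. C3 is joined by a double bond to C9, which also bears one hydrogen. C9 is bonded to C1, the carbonyl carbon of a ketone, whose oxygen is O5. The other group on C1 is a furan ring, attached through the ring carbon next to the ring oxygen. That ring has five atoms, four carbons and one oxygen. As drawn, O2 and C1 stand on the same side of the double bond between C3 and C9. The step drawn here, read from left to right, is a 1,5-shift of an acyl group between the two oxygens of an enol ester of a 1,3-dicarbonyl compound.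

The two oxygens in question are O2 and O5, and C4 is the atom that passes from one to the other. O5-C4 forms. O2-C4 breaks. One bond thus forms and one breaks, and both lie at C4. The chain that links the two oxygens holds four bonds, and each of them changes its order as drawn. C1-C9 rises to a double bond. C3-O2 rises to a double bond. O5-C1 drops to a single bond. C9-C3 drops to a single bond. On the right, the acetyl group therefore sits on O5, and C1 bears O5, the furan ring and a double bond to C9. C3 has become the carbon of an aldehyde, with O2 as its carbonyl oxygen and its one hydrogen still in place. C9 keeps its hydrogen as well. As drawn, O5 and C3 stand on the same side of the double bond between C1 and C9. C4 is a carbonyl carbon with a methyl group on both sides of the reaction, and the furan ring stays on C1 throughout. At B3LYP-D3(BJ)/def2-SVP in the gas phase: electronic energies, counted from the minimum at the reactant end of the path; a bond's progress is the share made of its change in Wiberg bond order between the path's two ends. This step's barrier is 12.4 kcal/mol and its reaction energy -0.3 kcal/mol. The saddle point has O5-C4 at 1.76 Å (bond order 0.46) and O2-C4 at 1.77 Å (bond order 0.45). The 73 steps of its class, computed alike, have a median of 50% for how far the two forming and breaking bonds have come at the saddle point, and eight of ten lie between 49% and 51%; here it is 50% on the mean: this step lies at that median. Up to a reaction energy of +0.3 kcal/mol, their median, these steps make up the half with the lower reaction energies, with saddle points at a median of 50%; the other half at 51%: within a point of each other: in this class the two halves do not part; this step is of the half with the lower reaction energies. Its class beside two others computed alike, in the order of their median reaction energies; each gives that median and the median of how far the bonds have come at the saddle points: 120 steps of the kind a 1,3-dipolar cycloaddition of an azomethine imine to an alkene: -37.5 kcal/mol, 31%; 251 steps of the kind a [2+2] cycloaddition of two ketenes to a 4-alkylidene beta-lactone (the diketene type): -30.8 kcal/mol, 33%; this step's own class, 73 steps: +0.3 kcal/mol, 50%. In this step's class the bonds have come within one point of the class's median in eight of ten or more of the steps: so much to allow for on a next step of the class.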